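`[H]/N=[C:3](/N)[CH:1](C)[C:2](O)=[O:7]`

Take the ring of four reacting atoms at the saddle point, C1, C2, O7 and C3, and read them off the reaction as drawn: `[H]/N=[C:3](/N)[CH:1](C)[C:2](O)=[O:7]>>[H]/N=[C:3](/N)[O:7]/[C:2](O)=[CH:1]/C`. In this step, as in every member of its class, a carbon-oxygen bond forms, a carbon-carbon bond breaks, a carbon-carbon single bond becomes a double bond and a carbon-oxygen double bond becomes a single bond; the members are steps that start from one molecule, all from two public data sets and recomputed here. For the class it counts which bonds change and which of them share an atom, nothing else in the molecule; no member has more than 10 non-hydrogen atoms.

What is the reactant? It is a carboxylic acid, with C2 as its carbonyl carbon and O7 as its carbonyl oxygen, and you can see the hydroxyl group on C2 as well. C2 is bonded to C1, which carries one hydrogen and a methyl group. And where is the fourth atom of the ring? C3 is the carbon of an amidine group, bonded to C1 and bearing an imine nitrogen with its hydrogen and an amino group. Now, which bonds change between these atoms? C3-O7 forms, joining the carbonyl oxygen to the amidine carbon. C1-C3 breaks. C1-C2 rises to a double bond, and C2-O7 drops to a single bond. What is new in the product? O7 now links C3 to C2, and C1 is bonded to C2 by a double bond. C2 bears O7, the hydroxyl group and C1, and C3 bears O7 and its two nitrogens.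

B3LYP-D3(BJ)/def2-SVP, gas phase, for energies, geometries and harmonic frequencies alike; in this class one molecule passes through the saddle point, and both barriers count from the minimum at the reactant end of the path. To the electronic barrier is added the change in zero-point energy, the energy that a molecule's vibrations keep even at absolute zero. With zero-point energy the barrier of this step reads 71.0 kcal/mol, in electronic energy 74.9 kcal/mol: they differ by the correction, -3.9 kcal/mol. 244 steps of the class are counted: their median correction is -2.4 kcal/mol, and four of five run from -3.3 kcal/mol to -1.3 kcal/mol; this step's correction lies under that range. An estimate for a further step of the class: its electronic barrier with 2.4 kcal/mol taken off, give or take 1.1 kcal/mol; at least four counted steps in five bear that out. Tried on this step: 74.9 kcal/mol with 2.4 kcal/mol taken off comes to 72.5 kcal/mol; the calculation gives 71.0 kcal/mol: 1.5 kcal/mol off, outside the margin.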